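Look at the reaction with me: `CC[C:3]#[N+:2][CH2-:9].C1CO[CH:6]=[CH:7]C1>>CC[C:3]1=[N:2][CH2:9][C@@H:6]2OCCC[C@H:7]12`. The forecaster thought of the two new bonds at once and reasoned that the question would be how unevenly they close. As drawn, from left to right, this step is a 1,3-dipolar cycloaddition of a nitrile ylide to an alkene. Partner A is `[CH2-:9][N+:2]#[C:3]CC`, which bears N2, C3 and C9, and partner B is `[CH:7]1=[CH:6]OCCC1`, which bears C6 and C7.

What can you read off the drawing yourself? C3 carries the ethyl group and is joined to N2, and N2 is joined to C9. C6 and C7 are the two carbons of the ring double bond, and C6 bears the ring oxygen. C3-C7 and C9-C6 are the bonds that form. The product is drawn with a five-membered ring fused to a six-membered ring.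

Which end should seek which? The forecaster expected the ring oxygen to push density onto C7, and it thought C6 would be the less nucleophilic end. It pictured C3 as the electrophilic end of partner A and C9 as an electron-rich end, but was probably mistaken about C3, since the nitrile carbon of a simple nitrile ylide is usually its nucleophilic end. The forecaster concluded that C3 and C7 would be the matched pair, and that C9 would reach for C6 as the weaker interaction. On the forecaster's picture you would therefore expect C3-C7 to be clearly the shorter of the two forming bonds at the transition state, with C9-C6 still long.

How high should the barrier be? The forecaster argued that a nucleophilic dipole meeting an electron-rich alkene would be a mismatched pair. It reasoned that this mismatch would make the electronic barrier noticeably high. It expected the lost translational and rotational freedom of a bimolecular step to add a good deal more in free energy. The forecaster judged that both forming bonds would still be long at the saddle point, and that the transition state would be early.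

Now to the calculation, starting with geometry. The optimised saddle point has C3-C7 at 2.38 Å at the transition state. The forecast of 2.20 Å for C3-C7 turned out 0.18 Å too short. And the other forming bond? The same structure has C9-C6 at 2.41 Å. The forecast of 2.55 Å for C9-C6 turned out 0.14 Å too long, which counts as a hit. The two forming bonds are closer in length, though, than the guess of a clearly shorter C3-C7 had them. For comparison, the optimised product has C3-C7 at 1.53 Å at the product end of the path and C9-C6 at 1.53 Å.

What do you use as a yardstick for progress? Here, by bond order is meant the Wiberg bond order in the IAO basis, by charge the IAO charge, at B3LYP-D3(BJ)/def2-SVP. The saddle point carries a bond order of 0.26 for C3-C7 at the transition state and a bond order of 0.27 for C9-C6. On average the two forming bonds stand at 27% of their change in bond order. The blind forecast that the transition state would be early holds: the saddle point is early.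

How much charge has moved between the partners by then? Partner A has given up 0.08 e of charge at the transition state, and partner B has taken up 0.08 e of charge at the transition state. Which pair of frontier orbitals stands closer in the separate molecules? The gap from the HOMO of partner A to the LUMO of partner B at B3LYP-D3(BJ)/def2-SVP, 6.1 eV, is larger than the gap from the HOMO of partner B to the LUMO of partner A at B3LYP-D3(BJ)/def2-SVP, 5.8 eV.

Now for the energies. What follows is free energy (harmonic, 1 atm) at ωB97M-V/def2-TZVP on geometries from B3LYP-D3(BJ)/def2-SVP in the gas phase, with each barrier counted from the separated molecules, wherever nothing else is named. What does it cost to bring the partners into their saddle-point shapes, and what comes back from their contact? The 13.9 kcal/mol of electronic energy to distort partner A, the 6.9 kcal/mol of electronic energy to distort partner B and the electronic interaction energy of -12.1 kcal/mol between them add up to the barrier of 8.7 kcal/mol in electronic energy above the separated molecules at B3LYP-D3(BJ)/def2-SVP in the gas phase. And the step as a whole? The calculation assigns it a reaction energy of -55.4 kcal/mol between the separate, relaxed molecules of the two sides, in free energy (harmonic, 1 atm) at ωB97M-V/def2-TZVP//B3LYP-D3(BJ)/def2-SVP in the gas phase.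

That leaves the height of the climb in free energy. Keeping the structures of the saddle point and of the minima on both sides as B3LYP-D3(BJ)/def2-SVP gave them, the barrier in free energy (harmonic, 1 atm) above the separated molecules in the gas phase is 21.6 kcal/mol at B3LYP-D3(BJ)/def2-SVP, 20.2 kcal/mol at B3LYP-D3(BJ)/6-31G(d), 24.2 kcal/mol at ωB97X-D/def2-SVP, 26.3 kcal/mol at ωB97X-D/def2-TZVP and 24.8 kcal/mol at ωB97M-V/def2-TZVP. The blind forecast of 26.0 kcal/mol for the barrier in free energy (harmonic, 1 atm) above the separated molecules at ωB97M-V/def2-TZVP//B3LYP-D3(BJ)/def2-SVP in the gas phase turned out 1.2 kcal/mol too high, which counts as a hit.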